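Seeing `CC[C:4](=O)[O:6]/[CH:9]=[N:1]/c1ccccc1Cl>>CC[C:4](=O)[N:1](c1ccccc1Cl)[CH:9]=[O:6]`, the forecaster pictured the propionyl group crossing from oxygen to nitrogen inside one molecule. As drawn, from left to right, this step is a Mumm rearrangement.

On the left, C4 is a carbonyl carbon bonded to O6, and O6 is joined to C9. C9 carries one hydrogen and a double bond to N1, and N1 bears a benzene ring with a chlorine next to the point of attachment. On the right, N1 holds three groups: the propionyl group through C4, the ring, and C9, which now carries the formyl oxygen O6. The bond N1-C4 forms and O6-C4 breaks, C9-O6 rises to a double bond, and C9-N1 drops to a single bond.

The forecaster reasoned that N1 would attack C4 as the nucleophile while O6 would let go. It pictured N1, C9, O6 and C4 closed into one tight ring at the transition state, and it expected that ring to be costly. The forecaster judged that the lone pair on N1 would be partly spread into the aryl ring. It also thought that the chlorine and the aryl group would weaken N1 as a nucleophile. The carbonyl at C4 should be only a moderately good target for that nitrogen. From all this the forecaster expected a barrier above simple addition steps and below a homolytic process.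

The forecaster reasoned that N1 must both approach and displace within the same small ring, so bond making and bond breaking should be comparable. It expected N1-C4 somewhat longer than a single bond and O6-C4 stretched by a similar amount. The forecaster thought that nitrogen was the larger atom, so N1-C4 should come out slightly the longer. A central transition state would be the result.

Now to the calculation. For the energies, the level is ωB97M-V/def2-TZVP//B3LYP-D3(BJ)/def2-SVP in the gas phase, the energies are given in free energy (harmonic, 1 atm) and a barrier is counted from the reactant at its lowest located minimum, unless something else is named. What does the crossing cost? The calculation gives a barrier that comes to 23.7 kcal/mol in free energy (harmonic, 1 atm) above the reactant at its lowest located minimum at ωB97M-V/def2-TZVP//B3LYP-D3(BJ)/def2-SVP in the gas phase. The blind forecast of 28.0 kcal/mol for the barrier in free energy (harmonic, 1 atm) above the reactant at its lowest located minimum at ωB97M-V/def2-TZVP//B3LYP-D3(BJ)/def2-SVP in the gas phase proved 4.3 kcal/mol too high. The computed balance of the step is a -12.1 kcal/mol reaction energy in free energy (harmonic, 1 atm) between the reactant and the product, each at its lowest located minimum at ωB97M-V/def2-TZVP//B3LYP-D3(BJ)/def2-SVP in the gas phase.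

Next comes the geometry of the saddle point. For the forming bond, the optimised structure has N1-C4 at 1.94 Å at the transition state. The forecast of 1.78 Å for N1-C4 proved 0.16 Å too short. The computed path ends with N1-C4 at 1.43 Å at the product end of the path. The bond that breaks runs, in the calculation, from O6-C4 at 1.41 Å at the reactant end of the path to O6-C4 at 1.84 Å at the transition state. The forecast of 1.72 Å for O6-C4 proved 0.12 Å too short, which counts as a hit.

The motion across the saddle point comes with a single imaginary frequency of 332i cm-1. N1-C4 makes up 39% of the stretching of the two forming and breaking bonds in the imaginary mode, and O6-C4 makes up 61% of the stretching of the two forming and breaking bonds in the imaginary mode.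

By bond order is meant the Wiberg bond order in the IAO basis, by charge the IAO charge, at B3LYP-D3(BJ)/def2-SVP. At the saddle point the calculation shows an N1-C4 bond order of 0.38 at the transition state and an O6-C4 bond order of 0.41. Around C9 stand a C9-O6 bond order of 1.40 and a C9-N1 bond order of 1.50. The leaving oxygen has -0.32 e on O6 at the reactant end of the path and -0.42 e on O6 at the transition state. The attacking nitrogen has -0.32 e on N1 at the reactant end of the path and -0.30 e on N1 at the transition state. The carbon between them has 0.53 e on C4 at the reactant end of the path and 0.50 e on C4 at the transition state.

How far have the bonds come at this point? N1-C4 has made 36% of its change in bond order, and O6-C4 has made 55% of its change in bond order. The two forming and breaking bonds have made 46% of their change in bond order on average, with a synchronicity of 0.79 at the transition state. The blind forecast that the transition state would be central holds: the saddle point is central.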